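On the left of `COC(C)=[C:7]=[O:1].C[C:6](F)=[C:3]=O>>CO/C(C)=[C:7]1/[O:1][C:3](=O)[C@@:6]1(C)F`, a methoxy group and a methyl group sit on the carbon next to C7, and a methyl group and a fluorine sit on C6. As drawn, from left to right, this step is a [2+2] cycloaddition of two ketenes to a 4-alkylidene beta-lactone (the diketene type).

What is each molecule? The one that holds C7 and O1 is a ketene. C7 is its inner carbon, double-bonded to O1 on one side and to the carbon with the methoxy and methyl groups on the other. The one that holds C6 and C3 is also a ketene. Here C3 is the inner carbon, double-bonded to C6 and to an unlabelled oxygen, and C6 is the end carbon, with its methyl group and its fluorine.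

Which atoms of the two ketenes are joined? Two bonds form in this step. C6-C7 links the end carbon of the ketene with the fluorine to the inner carbon of the ketene with the methoxy group. C3-O1 links the inner carbon of the ketene with the fluorine to the ketene oxygen of its partner.

What becomes of the old double bonds? C6-C3 drops to a single bond, and C7-O1 drops to a single bond. No bond breaks.

What is new in the product? The two new bonds close a four-membered ring. C7 now bears the ring oxygen O1 and keeps its double bond to the carbon with the methoxy and methyl groups. C3 is now a ring carbonyl carbon, with O1 and C6 as its other neighbours. C6 is now a stereocentre, bearing its methyl group and its fluorine between C3 and C7.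

Both barriers are electronic energies in the gas phase, counted from the separated molecules, on geometries from B3LYP-D3(BJ)/def2-SVP. From B3LYP-D3(BJ)/def2-SVP to ωB97M-V/def2-TZVP this step's barrier goes from 7.3 kcal/mol to 10.1 kcal/mol: by +2.8 kcal/mol. That move has a median of +2.4 kcal/mol in its class (266 steps computed alike) and runs from +0.7 kcal/mol to +3.4 kcal/mol in eight of ten: this step lies inside that span. In eight of ten or more of these steps the class's median, added to the barrier at B3LYP-D3(BJ)/def2-SVP, gave the barrier at ωB97M-V/def2-TZVP to within 1.7 kcal/mol: on a next step of the class computed alike allow for that much. Tried on this step: 9.7 kcal/mol expected, 10.1 kcal/mol found at ωB97M-V/def2-TZVP: off by 0.4 kcal/mol, inside the allowance.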